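The question is how high the barrier of `C/[N:7]=[N+:9](\C)[N-:8]C(=O)C(F)(F)F.C[CH:6]=[CH2:3]>>C[N:7]1[N:9](C)[N:8](C(=O)C(F)(F)F)[C@@H:6](C)[CH2:3]1` is and what that number depends on. In the three-nitrogen molecule, N7 carries a methyl group, and N9 carries a methyl group and the formal positive charge. N8 carries the formal negative charge and a trifluoroacetyl group. In the alkene, C6 carries a methyl group and C3 is a methylene end. Two bonds form, N7-C3 and N8-C6. N7-N9 drops to a single bond, and C3-C6 drops to a single bond. The product is a five-membered ring of three nitrogens and two carbons.

As drawn, from left to right, this step is a 1,3-dipolar cycloaddition of an azimine to an alkene.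

The forecaster reasoned that a nitrogen-rich dipole of this type would need only slight bending and should have a low intrinsic barrier. It expected the trifluoroacetyl group on N8 to pull the negative charge into the carbonyl and to make that end a less willing partner. The forecaster judged that the plain alkene would offer no complementary acceptor character. It expected the methyl group on C6 to add a small cost. The forecaster concluded that the barrier would be a balance of these effects. For the reaction energy, the forecaster reasoned that strong new nitrogen-carbon bonds would make the reaction clearly downhill. It thought that the weak single bonds in the chain of three nitrogens would temper that release. It expected the lost conjugation of the acyl group to cost a little as well.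

Barriers are counted from the separated molecules; unless something else is named they are given in electronic energy, in the gas phase, at ωB97M-V/def2-TZVP//B3LYP-D3(BJ)/def2-SVP. The calculation finds a barrier in electronic energy above the separated molecules at ωB97M-V/def2-TZVP//B3LYP-D3(BJ)/def2-SVP in the gas phase that comes to 12.6 kcal/mol. The blind forecast of 15.0 kcal/mol for the barrier in electronic energy above the separated molecules at ωB97M-V/def2-TZVP//B3LYP-D3(BJ)/def2-SVP in the gas phase came out 2.4 kcal/mol too high.

The same saddle point carries other numbers, one for each kind of energy. Zero-point energy comes next, and the step has a barrier in electronic energy with zero-point energy above the separated molecules at ωB97M-V/def2-TZVP//B3LYP-D3(BJ)/def2-SVP in the gas phase that comes to 14.5 kcal/mol. Enthalpy brings a barrier in enthalpy above the separated molecules at ωB97M-V/def2-TZVP//B3LYP-D3(BJ)/def2-SVP in the gas phase that comes to 13.5 kcal/mol. The free energy of activation is the free-energy difference between the saddle point and the separated molecules, for a stated temperature and standard state. Here the step shows a barrier in free energy (harmonic, 1 atm) above the separated molecules at ωB97M-V/def2-TZVP//B3LYP-D3(BJ)/def2-SVP in the gas phase that comes to 28.4 kcal/mol. The treatment of the low modes comes next, with a barrier in free energy (low modes after Grimme, 1 atm) above the separated molecules at ωB97M-V/def2-TZVP//B3LYP-D3(BJ)/def2-SVP in the gas phase that comes to 28.1 kcal/mol. The standard state is the remaining choice, and the harmonic treatment brings a barrier in free energy (harmonic, 1 M) above the separated molecules at ωB97M-V/def2-TZVP//B3LYP-D3(BJ)/def2-SVP in the gas phase that comes to 26.5 kcal/mol. With both changes in place, the step has a barrier in free energy (low modes after Grimme, 1 M) above the separated molecules at ωB97M-V/def2-TZVP//B3LYP-D3(BJ)/def2-SVP in the gas phase that comes to 26.3 kcal/mol.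

The geometries can also stay fixed while the level changes. On the geometries optimised at B3LYP-D3(BJ)/def2-SVP, the saddle point's and those of the minima on both sides, the barrier in electronic energy above the separated molecules in the gas phase comes to 4.5 kcal/mol at B3LYP-D3(BJ)/def2-SVP, 10.8 kcal/mol at B3LYP-D3(BJ)/def2-TZVP, 7.1 kcal/mol at M06-2X/6-31G(d) and 12.6 kcal/mol at ωB97M-V/def2-TZVP. Each shift from the geometry's own level can then be stated. Set against B3LYP-D3(BJ)/def2-SVP, B3LYP-D3(BJ)/def2-TZVP//B3LYP-D3(BJ)/def2-SVP raises the barrier, counted from the separated molecules, by 6.3 kcal/mol, both in electronic energy in the gas phase. Set against B3LYP-D3(BJ)/def2-SVP, M06-2X/6-31G(d)//B3LYP-D3(BJ)/def2-SVP raises the barrier, counted from the separated molecules, by 2.6 kcal/mol, both in electronic energy in the gas phase.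

The step leads to the ring. The path ends with a reaction energy of -31.9 kcal/mol in electronic energy between the minima at the two ends of the path at ωB97M-V/def2-TZVP//B3LYP-D3(BJ)/def2-SVP in the gas phase. The path also has a reaction energy of -28.8 kcal/mol in electronic energy between the minima at the two ends of the path at B3LYP-D3(BJ)/def2-SVP in the gas phase. The step has a reaction energy of -50.6 kcal/mol in electronic energy between the separate, relaxed molecules of the two sides at ωB97M-V/def2-TZVP//B3LYP-D3(BJ)/def2-SVP in the gas phase. The blind forecast of -38.0 kcal/mol for the reaction energy in electronic energy between the separate, relaxed molecules of the two sides at ωB97M-V/def2-TZVP//B3LYP-D3(BJ)/def2-SVP in the gas phase came out 12.6 kcal/mol too high.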